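Before any calculation is consulted, the forecaster could see the structures of this step, the bonds that change, the level and the medium; it could see no number from the calculation, neither an energy nor a distance. The step as drawn is `N#CC/[N:8]=[CH:1]/[C:2]1=[C:4]([CH3:6])CCCC1>>N#CC[NH:8]/[CH:1]=[C:2]1/CCCC[C:4]1=[CH2:6]`. As drawn, from left to right, this step is a [1,5] sigmatropic shift of hydrogen from a methyl group, cis to the imine carbon and facing the lone pair of nitrogen, to the nitrogen of a 1-azadiene, giving a dienamine.

In the reactant a six-membered carbocycle carries a ring double bond between C2 and C4. C4 bears the methyl carbon C6 with H6 on it, and C2 bears the imine carbon C1. C1 is doubly bonded to N8, and N8 carries the cyanomethyl group. H6 must leave C6 and arrive at N8, so H6-C6 breaks and H6-N8 forms. The drawn product shows the double bonds moved along the chain: C6-C4 rises to a double bond, C4-C2 drops to a single bond, C2-C1 rises to a double bond, and C1-N8 drops to a single bond. The cyano group and the remaining ring carbons are drawn alike on both sides.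

The forecaster reasoned that H6 had to bridge C6 and N8 across the chain of C4, C2 and C1. It mistakenly thought that a carbon-hydrogen bond at this methyl group was strong and poorly activated, when in fact the bond is allylic and so is weakened and activated. From these two points the forecaster inferred a value for the barrier. It expected a concerted transfer, with the hydrogen roughly midway between C6 and N8 at the transition state. It guessed a length for each of the two bonds to H6 at that point, with H6-N8 the shorter of the two. The forecaster reasoned that nitrogen-hydrogen bonds were intrinsically shorter than carbon-hydrogen bonds, and it concluded that this difference would still describe a balanced, central transition state.

The calculation now speaks to each of these questions in turn. The level is M06-2X/def2-TZVP//B3LYP-D3(BJ)/def2-SVP in the gas phase, the energies are given in electronic energy and a barrier is counted from the reactant at its lowest located minimum, unless something else is named. The calculation gives a reaction energy that comes to 3.5 kcal/mol in electronic energy between the reactant and the product, each at its lowest located minimum at M06-2X/def2-TZVP//B3LYP-D3(BJ)/def2-SVP in the gas phase. The climb itself comes out as a 34.2 kcal/mol barrier in electronic energy above the reactant at its lowest located minimum at M06-2X/def2-TZVP//B3LYP-D3(BJ)/def2-SVP in the gas phase. The blind forecast of 35.0 kcal/mol for the barrier in electronic energy above the reactant at its lowest located minimum at M06-2X/def2-TZVP//B3LYP-D3(BJ)/def2-SVP in the gas phase lies 0.8 kcal/mol over the calculated value and counts as a hit. The path has a single stage.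

The geometry of the saddle point comes next. The methyl carbon holds its hydrogen with H6-C6 measuring 1.09 Å at the reactant end of the path, and the saddle point has H6-C6 measuring 1.40 Å at the transition state. The forecast of 1.40 Å for H6-C6 is exactly the calculated value and counts as a hit. On the nitrogen side, the path reaches H6-N8 measuring 1.02 Å at the product end of the path, and the saddle point has H6-N8 measuring 1.32 Å at the transition state. The forecast of 1.30 Å for H6-N8 is 0.02 Å shorter than the calculated value and counts as a hit.

What remains is the look of the transition state. By bond order is meant the Wiberg bond order in the IAO basis, by charge the IAO charge, at B3LYP-D3(BJ)/def2-SVP. The saddle point carries H6-N8 with a bond order of 0.45 at the transition state and H6-C6 with a bond order of 0.44. In the chain of heavy atoms the same structure has C6-C4 with a bond order of 1.34 and C4-C2 with a bond order of 1.39. Toward the nitrogen stand C2-C1 with a bond order of 1.37 and C1-N8 with a bond order of 1.47. The migrating hydrogen has a charge of 0.16 e on H6 at the reactant end of the path and a charge of 0.21 e on H6 at the transition state. The carbon that gives it up has a charge of -0.40 e on C6 at the reactant end of the path and a charge of -0.45 e on C6 at the transition state. The nitrogen that receives it has a charge of -0.28 e on N8 at the reactant end of the path and a charge of -0.29 e on N8 at the transition state. H6-N8 has covered 49% of the way to its product bond order, and H6-C6 has covered 53% of the way to its product bond order. The two forming and breaking bonds have made 51% of their change in bond order on average, with a synchronicity of 0.96 at the transition state. The blind forecast that the transition state would be central holds: the saddle point is central.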